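`O=[C:5]=[CH:8]Cl.CC(C)[C:9](C)=[C:1]=O`

The question is which bonds change when these two ketenes combine, and what barrier the calculation finds for the step. On C8 of `O=[C:5]=[CH:8]Cl` sit one chlorine atom and one hydrogen atom, and C8 is double-bonded to the ketene carbon C5, which carries an oxygen. On C9 of `CC(C)[C:9](C)=[C:1]=O` sit a methyl group and an isopropyl group, and C9 is double-bonded to the ketene carbon C1, which carries the other oxygen. The product as drawn is `CC(C)[C@@:9]1(C)[C:5](=O)[C@@H:8](Cl)[C:1]1=O`. The step drawn here, read from left to right, is a [2+2] cycloaddition of two ketenes to a cyclobutane-1,3-dione.

Four carbon atoms react, two from each molecule, and each new bond joins the central carbon of one ketene to the substituted end of the other. C8-C1 forms, linking the carbon that bears chlorine to the central carbon of the dialkyl ketene. C5-C9 forms, linking the central carbon of the chloroketene to the carbon that bears the methyl and isopropyl groups. C8-C5 drops to a single bond. C9-C1 drops to a single bond. Both carbon-oxygen double bonds are drawn on each side of the reaction. The product holds one four-membered ring of carbon atoms. That ring runs from C9 through C5, C8 and C1 back to C9. In it, C5 and C1 are carbonyl carbons, C8 bears the chlorine and the hydrogen, and C9 is a quaternary carbon with the methyl and isopropyl groups.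

Counted from the separated molecules: electronic energies, gas phase, geometries from B3LYP-D3(BJ)/def2-SVP throughout. Between M06-2X/def2-TZVP and ωB97M-V/def2-TZVP this step's barrier moves by -0.3 kcal/mol: from 23.1 kcal/mol to 22.8 kcal/mol. Among the 99 steps of its class computed alike the median move is -0.4 kcal/mol; between -1.3 kcal/mol and +0.2 kcal/mol lie eight of ten: this step lies inside that span. The class's median move, -0.4 kcal/mol, is small: what counts on a next step of this class computed alike is the allowance: the barrier at M06-2X/def2-TZVP with the median added came within 0.9 kcal/mol of the barrier at ωB97M-V/def2-TZVP in eight of ten or more of these steps. Tried on this step: 22.7 kcal/mol expected, 22.8 kcal/mol found at ωB97M-V/def2-TZVP: off by 0.1 kcal/mol, inside the allowance.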